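How high is the barrier when the hydroxyl group crosses this four-membered ring, and how close can a guess from the drawing come?

Let us begin with what the forecaster could see and what it could not. It had the structures, the list of bonds that change, the level and the medium. It had no number from the calculation. The reaction as drawn is `CC1(C)[CH:9]=[CH:2][C:3]1(C)[OH:5]>>CC1(C)[CH:9]([OH:5])[CH:2]=[C:3]1C`.

Read the drawing slowly. The ring has four carbons. C3 carries the hydroxyl oxygen O5 and a methyl group, C9 and C2 share the double bond, and a carbon with two methyl groups completes the ring. The C3-O5 bond breaks and the C9-O5 bond forms. C2-C9 drops to a single bond, and C3-C2 rises to a double bond. No hydrogen moves.

The forecaster pictured the oxygen sliding over C2 from one end of the three-carbon unit to the other. It reasoned that the oxygen must sit roughly equidistant from C3 and C9 at the saddle point. The forecaster pictured an allyl cation-like fragment with a hydroxide-like oxygen loosely bound to both ends. Such a charge-separated arrangement should be poorly stabilized. The forecaster judged that a four-center shift of this kind had no favorable orbital pathway, and it reasoned that the barrier should lie above those of ordinary pericyclic steps. The forecaster argued that the methyl group on C3 should help that end carry positive charge. It expected C3-O5 to be somewhat longer than C9-O5 at the saddle point. The forecaster concluded that the transition state should be central.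

Now to the calculation. Energies are given in electronic energy at B3LYP-D3(BJ)/def2-SVP in the gas phase, unless something else is named, and a barrier is counted from the minimum at the reactant end of the path. For this shift of the oxygen, the calculation arrives at a barrier of 70.9 kcal/mol in electronic energy above the minimum at the reactant end of the path at B3LYP-D3(BJ)/def2-SVP in the gas phase. The blind forecast of 42.0 kcal/mol for the barrier in electronic energy above the minimum at the reactant end of the path at B3LYP-D3(BJ)/def2-SVP in the gas phase was 28.9 kcal/mol too low. The step as a whole comes to a reaction energy of -3.1 kcal/mol in electronic energy between the minima at the two ends of the path at B3LYP-D3(BJ)/def2-SVP in the gas phase.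

Next, the saddle point itself. It carries a single imaginary frequency of 518i cm-1, and along the path the bonds change in one stage. The C3-O5 bond starts from a C3-O5 distance of 1.42 Å at the reactant end of the path and stands at a C3-O5 distance of 2.13 Å at the transition state. The forecast of 2.05 Å for C3-O5 was 0.08 Å too short, which counts as a hit. The C9-O5 bond heads for a C9-O5 distance of 1.41 Å at the product end of the path and passes through a C9-O5 distance of 2.13 Å at the transition state. The forecast of 2.00 Å for C9-O5 was 0.13 Å too short, which counts as a hit. C9-O5 at the transition state, 2.13 Å, and C3-O5, 2.13 Å, are about the same. Of the stretching of the two forming and breaking bonds in the imaginary mode, C9-O5 makes up 53%.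

Now look at the electrons. Charges are IAO charges and bond orders are Wiberg bond orders in the IAO basis. On O5 the calculation has a charge of -0.53 e on O5 at the reactant end of the path and a charge of -0.76 e on O5 at the transition state. On C9 it has a charge of -0.14 e on C9 at the reactant end of the path and a charge of 0.05 e on C9 at the transition state.

The two bonds to oxygen show a bond order of 0.36 for C9-O5 and a bond order of 0.34 for C3-O5. Inside the ring stand a bond order of 1.43 for C2-C9 and a bond order of 1.36 for C3-C2. C9-O5 stands at 36% of its change in bond order, and C3-O5 stands at 66% of its change in bond order. The two forming and breaking bonds have made 51% of their change in bond order on average, with a synchronicity of 0.71 at the transition state. The blind forecast that the transition state would be central holds: the saddle point is central.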